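Two groups stand on the reacting carbons as drawn. In `CC/[CH:1]=[S+:3]/[O-:6]`, C1 carries an ethyl group and one hydrogen and is doubly bonded to S3, and S3 carries O6; the ethyl group and O6 are drawn trans across that double bond. Formal charges sit on this chain of three atoms, positive on S3 and negative on O6. In `FC(F)(F)[C:4]#[CH:2]`, the triple bond joins C4, which carries a trifluoromethyl group, to the terminal carbon C2, which carries one hydrogen. Each of the two groups is attached directly to a reacting carbon, and none of the bonds within them changes.

The two ends of the chain, C1 and O6, each attach to one carbon of the triple bond in the same step. The new bond C1-C4 forms between the carbon with the ethyl group and the carbon with the trifluoromethyl group, and the new bond O6-C2 forms between the oxygen and the terminal alkyne carbon. C1-S3 drops to a single bond and C4-C2 drops to a double bond; as drawn, no bond breaks outright. At the transition state, the reacting atoms form a ring of five atoms.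

The product, `CC[C@@H:1]1[S:3][O:6][CH:2]=[C:4]1C(F)(F)F`, is a neutral five-membered ring of three carbons, one sulfur and one oxygen, with sulfur and oxygen adjacent. The ethyl group remains on C1, a saturated ring carbon that keeps its hydrogen and is drawn with a defined configuration. The trifluoromethyl group remains on C4, now a carbon of the ring's one double bond. The other carbon of that double bond, C2, keeps its hydrogen and is bonded to the ring oxygen. The carbons bearing the two groups are therefore neighbours in the ring.

For this reaction's class there is a card, counted over 49 reactions that we computed ourselves; as drawn, each is a 1,3-dipolar cycloaddition of a sulfine (a thiocarbonyl oxide) to an alkyne, and each has a path that joins its two ends; all of them are computed here along the path that bonds the substituted carbon of the alkyne to the carbon end of the dipole, and vary in the group trans to the oxygen on the thiocarbonyl S-oxide's hydrogen-bearing carbon and in the group on the triple bond; the card was counted without this reaction, of which the same holds. Energies are electronic energies at ωB97M-V/def2-TZVP//B3LYP-D3(BJ)/def2-SVP in the gas phase; a barrier counts from the separated molecules. The card's median barrier, 16.8 kcal/mol, serves as the estimate for this reaction; eight of ten of the card's barriers lie between 14.8 kcal/mol and 23.4 kcal/mol. With each member left out in turn, the median of the others misses its barrier by 2.6 kcal/mol on the mean and comes within two kcal/mol for 53% of them. This reaction's calculated barrier is 16.2 kcal/mol. Against the card's middle eight tenths this barrier lies inside the span. The estimate came out 0.6 kcal/mol too high, a miss smaller than the card's mean error of 2.6 kcal/mol. At the saddle point, C1-C4: between 2.29 Å and 2.43 Å in eight of ten of the card's reactions, 2.35 Å in their median, which is the estimate, 2.34 Å in the calculation, 0.01 Å apart; O6-C2: between 1.92 Å and 2.09 Å in eight of ten of the card's reactions, 2.02 Å in their median, which is the estimate, 2.02 Å in the calculation, 0.00 Å apart. Of the two forming bonds, estimate and calculation have the same one as the longer: C1-C4. The saddle point is early, judged by how far the bond changes have come.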